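Take the bonds that have to be made and broken, named by the labels of their atoms, and read them off the reaction as drawn: `O=C1[O:3][CH2:1][C@@H:9]1[OH:4]>>O=C1[O:3][C@@H:9]1[CH2:1][OH:4]`. This step is classed by the bonds that change in it: two carbon-oxygen bonds form and two carbon-oxygen bonds break; the other members are steps that start from one molecule, taken from two public data sets and computed anew, that share this pattern. The sorting looks at the changing bonds and at which of them share an atom, at nothing beyond in the molecule; the members hold up to 9 non-hydrogen atoms.

Let us name them. O4-C1 and C9-O3 have to form, and C1-O3 and O4-C9 have to break: O3 and O4 trade places between C1 and C9, two carbons that are neighbours in the ring of the reactant.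

What do you have on the left? A lactone with a four-membered ring, which you walk as the carbonyl carbon, O3, C1 and C9, and from C9 back to the carbonyl carbon. O3 is the ester oxygen, the link between the carbonyl carbon and C1. What is at C1? It is a methylene group with two hydrogens, and O3 is its one oxygen. And at C9? This is the stereocentre, the carbon next to the carbonyl, and it bears one hydrogen and the hydroxyl group with O4.

What is new on the right? You now have a lactone with a three-membered ring, made of the carbonyl carbon, O3 and C9. Outside that ring, C1 is a hydroxymethyl side chain on C9, with O4 as its hydroxyl oxygen. Are there formal charges to keep track of? There are none on either side. At the saddle point, C1, O3, C9 and O4, the reacting atoms, form a ring of four atoms.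

B3LYP-D3(BJ)/def2-SVP for energies, geometries and harmonic frequencies alike, an ideal gas at 298.15 K and 1 atm; in this class one molecule passes through the saddle point, and barriers count from the minimum at the reactant end of the path. To reach a free energy of activation the electronic barrier is corrected for zero-point energy, for thermal enthalpy and, through minus the temperature times its change, for entropy. This step's barrier goes from 71.0 kcal/mol in electronic energy to 67.9 kcal/mol in free energy: by -3.1 kcal/mol. By itself the entropy term is -0.4 kcal/mol: on one molecule's way to the saddle point, translation and nearly all rotation stay as they were. -3.5 kcal/mol is the median correction over 127 of the class's steps, and -4.9 kcal/mol to -2.6 kcal/mol holds four in five of them; the step told here lies inside that range. With 3.5 kcal/mol taken off, the electronic barrier met the barrier in free energy within 1.4 kcal/mol in at least four of five counted steps; the same serves for a further step of the class. Here: 71.0 kcal/mol less 3.5 kcal/mol leaves 67.5 kcal/mol, against 67.9 kcal/mol computed: 0.4 kcal/mol apart, inside the margin.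

How often such an estimate holds was counted on some computed cases of the class; for further cases it may hold less often.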